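`O=[C:9](O)[O:2][C:3](=O)[O:1]O`

The reacting atoms sit in a chain: a carbonyl carbon, C9, which also carries a hydroxyl group; a bridging oxygen, O2; a second carbonyl carbon, C3; and O1, the inner oxygen of a hydroperoxy group. The step as drawn is `O=[C:9](O)[O:2][C:3](=O)[O:1]O>>O=[C:3]=[O:2].O=[C:9](O)[O:1]O`. By its class are meant the steps of two public data sets, computed anew, that share its pattern of bonds formed, broken and changed in order between the same elements.

One molecule goes in and two come out. The reactant holds two carbons, six oxygens and two hydrogens, and it has no carbon-hydrogen bond anywhere. Both carbons are carbonyl carbons joined through O2, with every substituent attached through oxygen. C9 holds its carbonyl oxygen, its hydroxyl group and O2. C3 holds its carbonyl oxygen, O2 and O1. O1 is bonded to C3 and to the outer oxygen of the peroxide link, and that outer oxygen carries a hydrogen.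

Now for the bonds that change, which are four in number. The hydroperoxy group passes from one carbon to the other: C3-O1 breaks and C9-O1 forms. The bridge is lost at its other end: C9-O2 breaks, and C3-O2 rises to a double bond. The oxygen-oxygen bond stays in place, and neither hydrogen changes its partner. At the saddle point, the reacting atoms C9, O2, C3 and O1 form a ring of four atoms.

One product is carbon dioxide, with C3 now doubly bonded to O2 and to its own carbonyl oxygen. In the other product, C9 keeps its carbonyl oxygen and hydroxyl group and now bears the hydroperoxy group through the new bond to O1.

Both barriers are electronic energies in the gas phase, counted from the minimum at the reactant end of the path, on geometries from B3LYP-D3(BJ)/def2-SVP. 44.2 kcal/mol at M06-2X/def2-TZVP, 41.2 kcal/mol at ωB97M-V/def2-TZVP: this step's barrier moves by -3.0 kcal/mol between the two. Eight of ten of the 112 steps of its class computed alike show a move between -5.0 kcal/mol and -2.8 kcal/mol, with a median of -3.6 kcal/mol: this step lies inside that span. A next step of this class computed alike: its barrier at M06-2X/def2-TZVP plus the class's median, give or take 1.4 kcal/mol, is what to expect at ωB97M-V/def2-TZVP: it held in eight of ten or more of these steps. For this step too the sum came within the allowance: 40.6 kcal/mol, 0.6 kcal/mol from its barrier at ωB97M-V/def2-TZVP; with nothing added the two barriers lie 3.0 kcal/mol apart; this step is one of the 112 steps counted.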